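`c1ccc([N-:9][N+:3]#[CH:5])cc1.C[C:4]#[C:7]c1ccoc1>>C[c:4]1[n:9](-c2ccccc2)[n:3][cH:5][c:7]1-c1ccoc1`

`Cl[C:5]#[N+:3][N-:9]c1ccccc1.C[C:4]#[C:7]c1ccoc1>>C[c:4]1[n:9](-c2ccccc2)[n:3][c:5](Cl)[c:7]1-c1ccoc1`

One class holds both reactions shown: taken from left to right as drawn, either one is a 1,3-dipolar cycloaddition of a nitrile imine to an alkyne.

One change between the two structures: where the hydrogen member has a hydrogen on C5, the chloro member has a chlorine. Left-hand side, both members: two separate molecules. One is the nitrile imine, a chain of C5, N3 and N9 with a triple bond C5-N3, a formal plus charge on N3, a formal minus charge on N9 and a phenyl ring on N9. The other is the alkyne, with a triple bond C7-C4, a methyl group on C4 and a furan ring on C7. Right-hand side, both members: one molecule, a pyrazole, whose five-membered ring runs N9, N3, C5, C7, C4 and back to N9.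

New on the right: the bonds C5-C7 and N9-C4. Nothing in the drawing is cut in two: every pair of atoms bonded on the left is still bonded on the right. What is gone is the pair of triple bonds: C5-N3 and C7-C4 are each a double bond in the ring, taking one Kekulé drawing of it. The two formal charges are gone as well.

Now the changed group. It sits directly on C5 on both sides, and C5 is an atom whose bonds change: one end of the new bond C5-C7 and one end of C5-N3. On the right, the group stands on the ring carbon between N3 and C7.

Lower means further towards the negative; at 1.0 kcal/mol or less apart, two reaction energies are too close to call; what is compared throughout is the electronic reaction energy at B3LYP-D3(BJ)/def2-SVP; the same structures, those optimised in the gas phase, are used in both media; right-hand side less left-hand side, taken between the separate, relaxed molecules of the two sides: that is either member's reaction energy.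

The reaction energies in the gas phase are -103.8 kcal/mol (the hydrogen member) and -109.9 kcal/mol (the chloro member): a difference of 6.1 kcal/mol, and the chloro member lies lower.

Taken in a conductor-like polarizable continuum model of acetonitrile, the reaction energy is -102.5 kcal/mol in the hydrogen member's case and -109.6 kcal/mol in the chloro member's; the difference comes to 7.1 kcal/mol, and the lower value belongs to the chloro member.

Subtracting the hydrogen member's reaction energy from the chloro member's gives the energy of a formal exchange: the chloro member's reaction forwards, the hydrogen member's backwards.

From the gas phase to the conductor-like model of acetonitrile, +1.3 kcal/mol is the shift of the hydrogen member's reaction energy and +0.3 kcal/mol that of the chloro member's; that takes the difference from -6.1 kcal/mol to -7.1 kcal/mol: a change of 1.0 kcal/mol.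

For 114 pairs from 136 reactions of the class, signs aside, the median is 1.3 kcal/mol for a reaction energy's shift and 0.6 kcal/mol for a difference's change, and 1.2 kcal/mol bounds the change in eight pairs out of ten; for the 87 pairs that can be ranked in the gas phase, the ranking in the conductor-like model of acetonitrile is the same in 80, reversed in none and too close to call in 7; this pair was itself counted.

In the case of one more pair from this class, take the difference in the conductor-like model of acetonitrile to be its value in the gas phase: within 1.2 kcal/mol of that value eight times out of ten; in 80 of the 87 ranked pairs the lower member stays the same; one reaction energy alone shifts by 1.3 kcal/mol in the median, at least double the 0.6 kcal/mol of a difference; whether the continuum model is right in itself, these counts do not say.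

Held against that rule, this pair's difference changes by 1.0 kcal/mol, within the rule's 1.2 kcal/mol; the ranking is the same both times: the chloro member lies lower in the gas phase and in the conductor-like model of acetonitrile.

How often such an estimate holds was counted on some computed cases of the class; for further cases it may hold less often.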